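The bonds to be made and broken are read off the labelled reaction `CCC[CH2:6][CH2:2][Se@:5](C)=[O:7]>>CCC[CH:6]=[CH2:2].C[Se:5][OH:7]`. As drawn, from left to right, this step is a selenoxide syn elimination. The reactant `CCC[CH2:6][CH2:2][Se@:5](C)=[O:7]` is a single molecule built around the selenium atom Se5, drawn with a defined configuration and carrying three groups: a methyl group, the oxygen O7 through a double bond, and a pentyl chain attached through C2. Along that chain, C2 is a methylene carbon joined to Se5 and to C6, and C6 is a second methylene carbon joined to C2, to a propyl group and to two hydrogens, one of which is named H6. Read along the drawn bonds, C6, C2, Se5 and O7 make an unbranched path of four atoms, with H6 attached at the C6 end and O7 free at the other end. Two bonds break and one forms. H6-C6 breaks and H6-O7 forms, which passes H6 from carbon to oxygen. C2-Se5 breaks, which detaches selenium from the chain. C6-C2 rises to a double bond, and Se5-O7 drops to a single bond. The methyl group on Se5 and the propyl group on C6 take no part in these changes as drawn. Two molecules result: the terminal alkene `[CH2:2]=[CH:6]CCC`, with C2 now a methylene end and C6 bearing the propyl group and one hydrogen, and `C[Se:5][OH:7]`, in which Se5 bears its methyl group and a hydroxyl group made of O7 and the former H6. The geometries come from B3LYP-D3(BJ)/def2-SVP; the barriers, electronic energies in the gas phase, count from the reactant at its lowest located minimum. At B3LYP-D3(BJ)/def2-SVP this step's barrier is 19.6 kcal/mol, at ωB97M-V/def2-TZVP 25.8 kcal/mol: a move by +6.2 kcal/mol. In its class, 57 steps computed alike, the same change comes to +7.7 kcal/mol in the median and to between +6.2 kcal/mol and +8.8 kcal/mol in eight of ten: this step lies at the lower edge of that span. Add the class's median to a barrier at B3LYP-D3(BJ)/def2-SVP: in eight of ten or more of these steps the sum lay within 1.5 kcal/mol of the barrier at ωB97M-V/def2-TZVP; on a next step of the class allow for as much. On this step itself 19.6 kcal/mol with the median added gives 27.3 kcal/mol, 1.5 kcal/mol from the 25.8 kcal/mol at ωB97M-V/def2-TZVP: within that allowance; with nothing added the two barriers lie 6.2 kcal/mol apart; this step is itself among the 57 steps counted.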